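Student: When someone quotes the barrier of this cycloaddition, which number do they mean?

Tutor: Let us begin with the molecules as drawn. In `CC(=O)[N-:9][N+:8](C)=[CH2:3]` the methylene carbon C3 is double-bonded to N8, which carries a methyl group and a positive formal charge. Its neighbour N9 carries the negative formal charge and an acetyl group. In `CNC(=O)[CH:6]=[CH2:1]` the terminal methylene C1 is double-bonded to C6, and C6 bears the methylamide group. The product `CNC(=O)[C@@H:6]1[CH2:3][N:8](C)[N:9](C(C)=O)[CH2:1]1` is a five-membered ring. To make it, C3-C6 forms and N9-C1 forms, while C3-N8 drops to a single bond and C6-C1 drops to a single bond. The calculation locates an exo transition state for this step, with the methylamide carbonyl group s-trans to the reacting C6-C1 double bond.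

That is one saddle point. How high does it lie, and above what? Does the value depend on the method applied to the same geometries? Before any value can be quoted, a convention is needed: barriers are counted from the separated molecules; unless something else is named they are given in electronic energy, in the gas phase, at ωB97M-V/def2-TZVP//B3LYP-D3(BJ)/def2-SVP. Under that convention the step has an 8.4 kcal/mol barrier in electronic energy above the separated molecules at ωB97M-V/def2-TZVP//B3LYP-D3(BJ)/def2-SVP in the gas phase.

Now the starting point of the count. The two partners can also meet in a complex ahead of the saddle point, and this complex is a zero of its own. Counted from there, the computed climb is a 12.8 kcal/mol barrier in electronic energy above the complex of the two partners at ωB97M-V/def2-TZVP//B3LYP-D3(BJ)/def2-SVP in the gas phase. How far apart do the two zeros lie at the level of the geometry itself? There, counted from the complex of the two partners the barrier in electronic energy at B3LYP-D3(BJ)/def2-SVP in the gas phase is 7.1 kcal/mol higher than counted from the separated molecules. Keep basis-set superposition in mind: with a double-zeta basis, partners that sit close use each other's basis functions, so the complex and the saddle point both come out a few kcal/mol too low relative to the separated molecules.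

Next, keep the zero and change the method. What does each level make of the same structures? In the calculation, on the geometries optimised at B3LYP-D3(BJ)/def2-SVP, the saddle point's and those of the minima on both sides, the barrier in electronic energy above the separated molecules in the gas phase comes to 3.1 kcal/mol at B3LYP-D3(BJ)/def2-SVP, 7.1 kcal/mol at B3LYP-D3(BJ)/def2-TZVP, 5.6 kcal/mol at ωB97X-D/def2-SVP and 8.4 kcal/mol at ωB97M-V/def2-TZVP. Set against the geometry's own level, two of these steps can be taken one at a time. With the functional kept and the basis changed, in electronic energy in the gas phase, the change from B3LYP-D3(BJ)/def2-SVP to B3LYP-D3(BJ)/def2-TZVP//B3LYP-D3(BJ)/def2-SVP raises the barrier, counted from the separated molecules, by 3.9 kcal/mol. With the basis kept and the functional changed, in electronic energy in the gas phase, the change from B3LYP-D3(BJ)/def2-SVP to ωB97X-D/def2-SVP//B3LYP-D3(BJ)/def2-SVP raises the barrier, counted from the separated molecules, by 2.4 kcal/mol.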